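Exam question: for the reaction `FC(F)(F)[C:9](/[CH:7]=[CH:3]\[CH:10]=[CH2:8])=[C:6]=[O:2]>>FC(F)(F)[C:9]1=[CH:7][CH:3]=[CH:10][CH2:8][C:6]1=[O:2]`, follow the path from the reactant end to the product end and say how high the barrier is and where the transition state lies.

Answer. One bond has to be made and none has to be broken outright: C6-C8 forms, and it closes the ring. The other drawn changes are changes between double and single bonds. C6-C9 drops to a single bond, C7-C3 drops to a single bond and C10-C8 drops to a single bond. C9-C7 rises to a double bond and C3-C10 rises to a double bond.

In the reactant, C6 is the central carbon of the ketene unit, doubly bonded to both O2 and C9. C9 carries the trifluoromethyl group and is also bonded to C7. From C7 the open chain runs through C3 and C10 to C8, a methylene end. The product as drawn is a six-membered ring with a ketone group. Its ring atoms run C6, C9, C7, C3, C10, C8 and back to C6. In this ring, C6 carries O2, C9 still carries the trifluoromethyl group, and C8 is the ring methylene. No hydrogen changes its atom, as the two drawings show.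

The step drawn here, read from left to right, is a six-electron ring closure of a dienylketene to a cyclohexa-2,4-dienone.

The bond to follow along the path is the new one, C6-C8, by its length and its bond order. Bond orders are Wiberg bond orders in the IAO basis.

Several things are open. How high is the barrier? Where does the transition state lie within the stretch in which the bonds change? How far has C6-C8 come there? Does the path run in a single stage?

Energies are given in electronic energy at B3LYP-D3(BJ)/def2-SVP in the gas phase, unless something else is named, and a barrier is counted from the minimum at the reactant end of the path.

The place to start is the distance between C6 and C8 at a point on the way up the profile. 25% into the stretch of the path in which the bonds change, the electronic energy at B3LYP-D3(BJ)/def2-SVP in the gas phase stands at 5.3 kcal/mol above the minimum at the reactant end of the path; C6-C8 is 2.41 Å long (bond order 0.14).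

The next thing to look at is the top of the profile. The climb comes out as a barrier of 6.7 kcal/mol in electronic energy above the minimum at the reactant end of the path at B3LYP-D3(BJ)/def2-SVP in the gas phase. A second level of theory gives a barrier of 10.2 kcal/mol in electronic energy above the minimum at the reactant end of the path at ωB97M-V/def2-TZVP//B3LYP-D3(BJ)/def2-SVP in the gas phase.

Now the place of that top. As for its position, the transition state comes at 43% of the stretch of the path in which the bonds change. Judged by how far the bond changes have come, the transition state is early. As for the new bond, C6-C8 reaches half of its change at 58% of the stretch of the path in which the bonds change. On the form of the profile, the path has a single stage.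

The thing to look at next is the distance between C6 and C8 once again, this time on the other side of the top. 76% into the stretch of the path in which the bonds change, the electronic energy at B3LYP-D3(BJ)/def2-SVP in the gas phase stands at 6.1 kcal/mol below the minimum at the reactant end of the path; C6-C8 is 1.86 Å long (bond order 0.74).

The point at 76% of that stretch is not the path's end: its energy stands 24.4 kcal/mol above the minimum at the product end of the path. For the whole step, the calculation gives a reaction energy in electronic energy between the minima at the two ends of the path at B3LYP-D3(BJ)/def2-SVP in the gas phase that comes to -30.5 kcal/mol.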